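`O=S(c1c(C)cc(C)cc1C)([C@H](C(O)=O)CNC(=O)C1=NO[C@]2(C1)CC[C@H:5]([C:3](=[O:6])[NH:8][c:1]1[n:7]cc[nH:4]1)CC2)=O`

The carbonyl carbon C3 bears O6 and the cyclohexane carbon C5, and the amide nitrogen N8 bears H8 and the imidazole carbon C1, whose neighbouring ring nitrogen carries H4. The molecule is drawn here: `O=S(c1c(C)cc(C)cc1C)([C@H](C(O)=O)CNC(=O)C1=NO[C@]2(C1)CC[C@H:5]([C:3](=[O:6])[NH:8][c:1]1[n:7]cc[nH:4]1)CC2)=O`. The moving part is the bond C3-N8. What happens here is a turn about the bond from carbon to nitrogen of an N-aryl amide. Every bond stays in place from start to end. Both energies and geometries come from a neural network potential, OrbMol v2.

Given a note on the starting form, the drawing and the kind of step, and no number, the forecaster placed C1 on the side of O6 at the start, the usual geometry of a secondary amide, with H4 reaching O6 to close a hydrogen-bonded ring across a flat, conjugated unit. During the turn, the forecaster reasoned, N8 lost its overlap with the carbonyl and the hydrogen bond broke early. The imidazole competed for the nitrogen lone pair, which weakened the amide resonance and cut the intrinsic cost below that of an ordinary secondary amide, and the nitrogen could still donate into the ring at the transition state. Losing the hydrogen bond added several units back, and the forecaster committed to a figure on that balance. At the end, H8 faced O6 and the imidazole was pushed toward C5 and its cyclohexane ring, and the forecaster charged the less favoured amide geometry, steric strain and the whole lost hydrogen bond against that form. The axis at the transition state, in this thinking, lost its partial double-bond character and stretched to a near-single bond between a carbonyl carbon and a nitrogen on an aryl-type ring.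

Numbers mean gas-phase electronic energy, counted from the starting minimum. The calculation finds a barrier of 20.4 kcal/mol. One initial conformer stands behind the barrier. The forecast of 19.0 kcal/mol for the barrier turned out 1.4 kcal/mol too low. The second minimum sits 6.5 kcal/mol above the first, which leaves 13.9 kcal/mol for the reverse step. The guess of 8.0 kcal/mol for end minus start lay 1.5 kcal/mol too high. C1 and H8 trade places: C1 is on the side of O6 in the starting form, H8 in the final form. The dihedral angle O6-C3-N8-H8 passes from about 180° through 68° at the top of the barrier to about 5°. In the starting form the dihedral angle O6-C3-N8-C1 is about 0°, at the top of the barrier -62°, in the final form about 165°. At the top of the barrier both groups on N8 lean toward O6, one on each face of the carbonyl plane. Just one of the two paths over the top was followed. C3-N8 goes from 1.36 Å in the starting form to 1.45 Å at the top of the barrier and to 1.39 Å in the final form. The guess of 1.44 Å for the axis at the transition state was 0.01 Å too short. C3-C5 is 1.52 Å in the starting form, 1.51 Å at the top of the barrier and 1.52 Å in the final form. The sum of the three bond angles at N8 is 360° in the starting form, about 340° at the top of the barrier and 357° in the final form. H4···O6 is 2.1 Å in the starting form, 2.3 Å at the top of the barrier and 4.8 Å in the final form. By this distance, the hydrogen bond breaks later in the turn than the forecaster guessed. A turn about N8-C1 comes with the motion, and the twist about N8-C1 (zero when flat) moves from about 0° through about 30° at the top of the barrier to about 45°. OrbMol v2 was trained to match ωB97M-V/def2-TZVPD.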